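`O=[C:7]1[CH:6]=[C:1](Oc2ccccc2)[C@H:4]1F>>O=[C:7]=[CH:6]/[C:1](Oc1ccccc1)=[CH:4]\F`

`O=[C:7]1[CH:6]=[C:1](c2ccncc2)[C@@H:4]1F>>O=[C:7]=[CH:6]/[C:1](c1ccncc1)=[CH:4]\F`

The pair shown is made of two reactions of a single class: from left to right as drawn, an electrocyclic ring opening of a cyclobutenone to a vinylketene each time.

One group separates the two drawings, the group on C1: the phenoxy member has an oxygen on C1 that carries a phenyl ring, and the 4-pyridyl member has a pyridine ring joined directly to C1 through the ring carbon across from the ring nitrogen. On the left-hand side of each reaction stands a four-membered ring of C7, C6, C1 and C4. C7 is the ring's carbonyl carbon, C6 carries a hydrogen and is double-bonded to C1, and C4 carries a hydrogen and the fluorine. On the right-hand side the ring is gone, and an open chain runs from the oxygen through C7, C6 and C1 to C4. The bond changes are the same in both members. C7-C4 breaks. C7-C6 rises to a double bond, which gives C7 two double bonds, one to oxygen and one to C6. C1-C4 rises to a double bond. C6-C1 drops to a single bond. In each member the changed group stands on C1 on both sides of the arrow. C1 is an end of both C6-C1 and C1-C4, and it is next to C4, an end of the broken bond.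

At neither level is a structure relaxed again: reactants and products stand as optimised at B3LYP-D3(BJ)/def2-SVP; both reaction energies are defined alike: the difference between the reactant and the product, each at its lowest located minimum, with the left-hand side subtracted; which member has the lower, that is the more negative, reaction energy is said only for differences above 1.0 kcal/mol; the four reaction energies are electronic energies, computed for the gas phase.

For the reaction energy at B3LYP-D3(BJ)/def2-SVP the calculation returns -0.1 kcal/mol for the phenoxy member and -3.7 kcal/mol for the 4-pyridyl member, so that the 4-pyridyl member lies 3.6 kcal/mol lower.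

Taken at B3LYP-D3(BJ)/def2-TZVP, the reaction energy is -1.5 kcal/mol in the phenoxy member's case and -4.8 kcal/mol in the 4-pyridyl member's: the 4-pyridyl member is lower in reaction energy by 3.3 kcal/mol.

The difference, the 4-pyridyl member's reaction energy less the phenoxy member's, is what a formal exchange would cost or give: the 4-pyridyl member's reaction forwards together with the phenoxy member's backwards.

From B3LYP-D3(BJ)/def2-SVP to B3LYP-D3(BJ)/def2-TZVP, -1.4 kcal/mol is the shift of the phenoxy member's reaction energy and -1.1 kcal/mol that of the 4-pyridyl member's; the difference between the two changes by 0.3 kcal/mol, from -3.6 kcal/mol to -3.3 kcal/mol.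

The count for this class covers 350 pairs built from 307 reactions: 0.7 kcal/mol is the median size of a difference's change, 1.9 kcal/mol that of a reaction energy's shift; in eight pairs out of ten the change is 1.4 kcal/mol or less; a lower member is named at B3LYP-D3(BJ)/def2-SVP in 259 pairs; at B3LYP-D3(BJ)/def2-TZVP that member stays lower in 220, gives way in none, and the call is too close in 39; this pair was itself counted.

Looking ahead to the next pair of this class, the difference at B3LYP-D3(BJ)/def2-TZVP can be put equal to the one at B3LYP-D3(BJ)/def2-SVP, a rule that is off by 1.4 kcal/mol or less eight times out of ten; of the 259 ranked pairs the ranking survives in 220; single reaction energies are shifted at least twice as much, 1.9 kcal/mol against 0.7 kcal/mol in the median; agreement between the two settings is counted; the accuracy of either level is a separate matter.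

The rule, applied to this pair, misses by 0.3 kcal/mol, within the 1.4 kcal/mol allowed; at B3LYP-D3(BJ)/def2-SVP as at B3LYP-D3(BJ)/def2-TZVP, the lower reaction energy belongs to the 4-pyridyl member.

How often such an estimate holds was counted on some computed cases of the class; for further cases it may hold less often.

On the same geometries the more reliable ωB97M-V/def2-TZVP gives reaction energies of +2.4 kcal/mol for the phenoxy member and -1.3 kcal/mol for the 4-pyridyl member. Whether the step for the phenoxy member is uphill or downhill therefore depends on the level.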